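Looking at `CC(C)[N:1]=[N+:3]=[N-:6].C=CC(=O)[CH:4]=[CH2:7]>>C=CC(=O)[C@@H:4]1[N:1](C(C)C)[N:3]=[N:6][CH2:7]1`, the forecaster thought that the three-nitrogen chain would close onto one vinyl group of the ketone. The step drawn here, read from left to right, is a 1,3-dipolar cycloaddition of an azide to an alkene. Partner A is `CC(C)[N:1]=[N+:3]=[N-:6]`, which bears N1, N3 and N6, and partner B is `C=CC(=O)[CH:4]=[CH2:7]`, which bears C4 and C7. N1 carries the isopropyl group, C4 carries the carbonyl group, and C7 is the methylene end of the same vinyl group. N1-C4 forms on one side and N6-C7 forms on the other, so the product holds a ring of five atoms: N1, N3, N6, C7 and C4. N1-N3 drops to a single bond, and C4-C7 drops to a single bond as well. The second vinyl group on the carbonyl stays as drawn.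

The forecaster reasoned that the ketone would leave the alkene of partner B short of electrons. It reasoned that the filled orbital of partner A should then meet the empty orbital of partner B. The forecaster expected the larger orbital coefficients on N6 and C7, but it was mistaken about N6, since an azide's highest filled orbital has its larger coefficient on the substituted nitrogen, here N1. The forecaster concluded that N6-C7 should be short and that N1-C4 should be noticeably longer. The forecaster argued that the ketone should lower the barrier against a plain alkene, and that the isopropyl group near C4 should cost a little. The forecaster pictured both new bonds still some way from their final lengths and both partners only moderately bent, and it concluded that the transition state would be central.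

What does the saddle point look like once optimised? It has a single imaginary frequency of 369i cm-1. Within that motion, N1-C4 makes up 35% of the stretching of the two forming bonds in the imaginary mode, and N6-C7 makes up 65% of the stretching of the two forming bonds in the imaginary mode.

Now the bond at the isopropyl nitrogen, which joins N1 to the carbon beside the carbonyl group. The optimised structure has N1-C4 at 2.14 Å at the transition state. The forecast of 2.30 Å for N1-C4 turned out 0.16 Å too long. At the methylene end the calculation has N6-C7 at 2.06 Å. The forecast of 2.08 Å for N6-C7 turned out 0.02 Å too long, which counts as a hit. For scale, the finished ring has N1-C4 at 1.46 Å at the product end of the path and N6-C7 at 1.48 Å.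

Lengths give one reading of the saddle point, and bond orders give another. Charges are IAO charges and bond orders are Wiberg bond orders in the IAO basis, at B3LYP-D3(BJ)/def2-SVP. The two new bonds stand at an N1-C4 bond order of 0.31 at the transition state and an N6-C7 bond order of 0.42. The old bonds of the partners are in the count as well: partner A has an N1-N3 bond order of 1.47 and an N3-N6 bond order of 2.03, and partner B has a C4-C7 bond order of 1.47. N1-C4 has covered 32% of the way to its product bond order, and N6-C7 has covered 42% of the way to its product bond order. The two forming bonds have made 37% of their change in bond order on average. The blind forecast that the transition state would be central does not hold: this is an early transition state.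

Energy is the last question. Here the level is ωB97M-V/def2-TZVP//B3LYP-D3(BJ)/def2-SVP in the gas phase, energies are told in electronic energy and a barrier is measured from the complex of the two partners, save where something else is named. Start with the whole step, where the calculation has a reaction energy of -24.5 kcal/mol between the minima at the two ends of the path, in electronic energy at ωB97M-V/def2-TZVP//B3LYP-D3(BJ)/def2-SVP in the gas phase. Bending the partners into shape is the next item in the account. The 22.8 kcal/mol of electronic energy to distort partner A, the 7.3 kcal/mol of electronic energy to distort partner B and the electronic interaction energy of -20.2 kcal/mol between them add up to the barrier of 9.9 kcal/mol in electronic energy above the separated molecules at B3LYP-D3(BJ)/def2-SVP in the gas phase. For the climb out of the complex, the calculation has a barrier of 21.8 kcal/mol above the complex of the two partners, in electronic energy at ωB97M-V/def2-TZVP//B3LYP-D3(BJ)/def2-SVP in the gas phase. The blind forecast of 19.5 kcal/mol for the barrier in electronic energy above the complex of the two partners at ωB97M-V/def2-TZVP//B3LYP-D3(BJ)/def2-SVP in the gas phase turned out 2.3 kcal/mol too low.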